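The forecaster reasoned from `CCC[NH2+:3][C@@](OCC(F)(F)F)(C[C@@H](CC(C)(C)C)CN)[O-:7].[nH:1]1[c:6](=[O:10])cccc1>>FC(CO[C@]([OH:7])([NH:3]CCC)C[C@H](CN)CC(C)(C)C)(F)F.[n:1]1[c:6](cccc1)[OH:10]` that the separated charges of the substrate would be very costly in the gas phase. The drawing shows a proton relay by way of 2-pyridone which converts a zwitterionic tetrahedral adduct into the neutral form.

What can be read off the drawing? The substrate bears a positive formal charge on N3 and a negative one on O7. The pyridone holds H1 on N1 and has O10 as its carbonyl oxygen. N3-H3 and N1-H1 break while O7-H1 and H3-O10 form, and in the products both formal charges are gone.

What would somebody make of this with no computer at hand? The forecaster argued that the alkoxide oxygen O7 should be strongly basic and the ammonium nitrogen N3 quite acidic. It concluded that neutralising the charges should release much energy. The forecaster pictured O7 pulling H1 first, with H1 largely on O7 in the transition structure. That should leave a fragment like a pyridone anion, and its oxygen O10 should then take H3 from N3. The forecaster judged that the barrier would be mainly the motion of H3 between N3 and O10. It expected an early transition state for this proton because the step should release energy and remove the charge separation. N3-H3 should then be stretched only moderately, with H3 closer to nitrogen. H3-O10 should be a forming bond at that point.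

What is the barrier, and how far is H3 from each of its two neighbours? Structures and energies were computed with a neural network potential named OrbMol v2. Throughout, barriers count from the minimum at the start of the path, as gas-phase electronic energy; at the start of the path the molecules lie together as one complex.

The barrier has to be asked about before anything else. The calculation arrives at a barrier that comes to 4.0 kcal/mol. The blind forecast of 3.0 kcal/mol for the barrier lay 1.0 kcal/mol too low. The start is one located arrangement of the partners, in one conformer, which need not be the lowest.

How do the two sides compare in energy? Next comes a reaction energy of -3.0 kcal/mol between the two end minima, where the products lie together as one complex.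

What has to be known about H1? The optimised structures hold N1-H1 at 1.05 Å at the start of the path and N1-H1 at 1.35 Å at the saddle point. Beside these stand O7-H1 at 1.15 Å in the transition structure and O7-H1 at 0.99 Å at the product end of the path.

Lengths alone tell one kind of thing, so bond orders come in as a second measure. GFN2-xTB gave the bond orders, of Wiberg's kind. What do they say of H1? The saddle point carries an N1-H1 bond order of 0.36 in the transition state and an O7-H1 bond order of 0.51. What of the pyridone's carbonyl group? There the computation finds an O10-C6 bond order of 1.39. Around H3, the same structure carries an N3-H3 bond order of 0.68 and an H3-O10 bond order of 0.20.

That leaves the two distances around H3, the ones a sceptic would want in ångström. On the nitrogen side, the geometry shows N3-H3 of length 1.05 Å at the path's reactant end. N3-H3 at the transition state, 1.11 Å, is shorter than N1-H1, 1.35 Å. The blind forecast of 1.18 Å for N3-H3 at the saddle point lay 0.07 Å too long.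

And on the oxygen side? The optimised structure gives H3-O10 at 1.00 Å at the product end of the path. H3-O10 at the saddle point, 1.47 Å, is longer than O7-H1, 1.15 Å. The blind guess of 1.38 Å for H3-O10 in the transition structure ended up 0.09 Å too short. The potential was trained to match ωB97M-V with def2-TZVPD. To agree with DFT on similar steps, the energy of the saddle point was lowered by three tenths of a kcal/mol. The electronic energies hold no zero-point energy, and a hydrogen moves in this step.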